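`CN(C)C(=O)[C:3]1=[CH:1][CH2:2][C:9](=[O:6])[CH2:8]1`

A dimethylamide group sits on C3 in the reactant of `CN(C)C(=O)[C:3]1=[CH:1][CH2:2][C:9](=[O:6])[CH2:8]1>>CN(C)C(=O)[C:3]([CH:1]=[CH2:2])=[CH2:8].[C-:9]#[O+:6]`, one hydrogen on C1, two hydrogens each on C2 and C8, and a carbonyl oxygen, O6, on C9. As drawn, from left to right, this step is a cheletropic loss of carbon monoxide from a cyclic ketone to a diene.

What is the reactant? It is a five-membered ring. The ring runs C3, C1, C2, C9, C8 and back to C3. C1-C3 is the double bond inside the ring, and C9-O6 is the double bond of the ketone, standing outside it.

How does the ketone carbon connect to that ring double bond? C9 stands between two methylene carbons, C2 and C8. C2 is joined to C1 and C8 is joined to C3, so each methylene carbon lies next to one end of the ring double bond.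

Which bonds break? Two do: C2-C9 and C8-C9, the two ring bonds at C9. No pair of atoms that were apart in the reactant becomes bonded.

Which bonds change their order? C2-C1 rises to a double bond, and C3-C8 rises to a double bond. C1-C3 drops to a single bond. C9-O6 rises to a triple bond.

Does anything change in the dimethylamide group? As drawn, its atoms and its bond to C3 stay as they are on both sides.

What stands on the right? The ring is gone. The diene `[CH2:2]=[CH:1][C:3](=[CH2:8])C(=O)N(C)C` has methylene ends at C2 and C8 and bears the dimethylamide group on C3, and C9 and O6 make up `[C-]#[O+]`.

Counted from the reactant at its lowest located minimum: electronic energies, gas phase, geometries from B3LYP-D3(BJ)/def2-SVP throughout. 52.9 kcal/mol at B3LYP/def2-SVP, 51.7 kcal/mol at B3LYP-D3(BJ)/def2-SVP: this step's barrier moves by -1.2 kcal/mol between the two. The 378 steps of its class computed alike show -1.1 kcal/mol in the median for that change, eight of ten between -1.8 kcal/mol and -0.6 kcal/mol: this step lies inside that span. The barrier at B3LYP/def2-SVP with the class's median added came within 0.7 kcal/mol of the barrier at B3LYP-D3(BJ)/def2-SVP in eight of ten or more of these steps: allow for as much on a next step of the class. For this step the sum is 51.8 kcal/mol and the barrier at B3LYP-D3(BJ)/def2-SVP 51.7 kcal/mol: 0.1 kcal/mol apart, within the allowance.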